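Study notes, one radical step: `C(=O)([C@](C[C:8](=[CH2:7])C(=O)OCC)(CC)O)OCC.C[N:1](C)[CH2:5]>>CC[C@@](C(OCC)=O)(O)C[C:8]([CH2:7][CH2:5][N:1](C)C)C(OCC)=O`

The forecaster thought of the radical carbon C5 attacking the unsubstituted terminus C7 of the double bond.

In kind, the step is an attack of a carbon radical at the methylene end of an alkene that bears a carbonyl group.

Reading the drawing: C5 carries N1 with its two methyl groups, and C7 is the methylene end of the double bond. C8 carries an ester group and a methylene link to the carbon with the hydroxyl group, the ethyl group and the second ester group. C7-C5 is the new bond, and C7-C8 turns into a single bond in the product, where the radical is drawn on C8. N1-C5 is drawn single on both sides, and I keep its length in view too.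

The forecaster reasoned that the nitrogen lone pair next to C5 would make the radical strongly nucleophilic. It reasoned that the ester group on C8 should polarise the alkene toward attack at C7. The new radical at C8 was thought to be stabilised by that ester group. A new carbon-carbon sigma bond at the expense of a pi bond should make the step strongly exothermic. That would imply an early transition state with a long forming C7-C5 bond. The forecaster assumed that the flexible substrate would hold the radical through dispersion and weak contacts with the ester and hydroxyl groups. It reasoned that some of that binding would be lost at the transition state, and that this should add to the barrier.

Now the geometry, beginning on the reactant side, which has C7-C8 at 1.33 Å at the path's reactant end and an N1-C5 distance of 1.37 Å at the reactant end of the path.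

How far apart are the two reacting carbons at the saddle point? The computed structure has C7-C5 measuring 2.42 Å at the saddle point. The guess of 2.35 Å for C7-C5 came out 0.07 Å too short. The same structure shows C7-C8 measuring 1.35 Å at the transition state and an N1-C5 distance of 1.36 Å at the saddle.

The product has a C7-C5 length of 1.55 Å at the end of the path, along with C7-C8 of length 1.49 Å at the path's end and an N1-C5 distance of 1.45 Å at the path's end.

On to the energies. Energies are gas-phase electronic energy, measured from the partners' complex. The neural network potential OrbMol v2 gave the coordinates and energies.

For the whole step the calculation yields a -23.1 kcal/mol reaction energy, between the path's two minima.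

And how high is the climb? The step has a 1.6 kcal/mol barrier. The blind forecast of 5.5 kcal/mol for the barrier lay 3.9 kcal/mol too high. Just one starting arrangement and conformer of the partners was followed. The potential was trained to match ωB97M-V/def2-TZVPD.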